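Start with what is drawn. The reactant `O=[N+]([O-])/[CH:9]=[CH:2]/[O:1][CH2:8][CH:5]=[CH2:7]` is one chain: a nitro group sits on C9, C9 is doubly bonded to C2, C2 carries the ether oxygen O1, and O1 is tied to the methylene carbon C8. C8 is joined to C5, and C5 is doubly bonded to the terminal methylene C7. Apart from the nitro group on C9, the reacting atoms carry only hydrogens.

The whole change reads `O=[N+]([O-])/[CH:9]=[CH:2]/[O:1][CH2:8][CH:5]=[CH2:7]>>O=[N+]([O-])[C@@H:9]([CH2:7][CH:5]=[CH2:8])[CH:2]=[O:1]`. C9-C7 forms. O1-C8 breaks. C2-O1 rises to a double bond, and the product has an aldehyde group there. C8-C5 rises to a double bond. C9-C2 drops to a single bond, and C5-C7 drops to a single bond. The reacting atoms O1, C2, C9, C7, C5 and C8 make a ring of six atoms at the transition state. The same bonds change on both paths, and the fork lies in the shape of that ring. One path goes by the name chair and gives `[CH2:8]=[CH:5][CH2:7][C@@H:9]([CH:2]=[O:1])[N+](=O)[O-]`. The other goes by the name boat and gives `[CH2:8]=[CH:5][CH2:7][C@H:9]([CH:2]=[O:1])[N+](=O)[O-]`. The two drawn products are mirror images and differ only in the configuration at C9, the carbon that bears the nitro group, the aldehyde group and the new allyl chain. The hand drawn is arbitrary: the reactant is achiral, so each path gives both enantiomers.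

What would one say from the structures alone? The forecaster reasoned that no substituent on the ring atoms would tip the balance toward either shape, since C7 is a bare methylene end. It thought that the nitro group would act on both barriers alike. The forecaster argued that the ordinary preference of a ring of six reacting atoms should then decide. The chair would keep the two three-atom fragments staggered, while the boat would have to accept eclipsed hydrogens on C2 and C5 and a repulsion between these middle atoms. The forecaster expected that the chair path would have the lower barrier, by the kind of margin it thought usual for a system without further substituents.

A word on the convention for the energies: unless something else is named, an energy here is an electronic energy at ωB97M-V/def2-TZVP on geometries from B3LYP-D3(BJ)/def2-SVP in the gas phase, and a barrier is counted from the reactant at its lowest located minimum. On the question of which ring shape, the blind forecast that the chair path would have the lower barrier holds: the barrier in electronic energy above the reactant at its lowest located minimum at ωB97M-V/def2-TZVP//B3LYP-D3(BJ)/def2-SVP in the gas phase on the chair path, 32.6 kcal/mol, is lower than that on the boat path, 36.7 kcal/mol. The blind forecast of 4.0 kcal/mol for the gap by which the chair path would lie below the other, both barriers taken in electronic energy above the reactant at its lowest located minimum at ωB97M-V/def2-TZVP//B3LYP-D3(BJ)/def2-SVP in the gas phase, came out 0.1 kcal/mol too small, which counts as a hit.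

Side by side, the barrier in electronic energy above the reactant at its lowest located minimum at ωB97M-V/def2-TZVP//B3LYP-D3(BJ)/def2-SVP in the gas phase of the boat path lies 4.1 kcal/mol above that of the chair path. In the calculation, the chair path is favoured over the boat path, of the paths computed. The drawn products are mirror images at C9, and the reaction energy in electronic energy between the separate, relaxed molecules of the two sides at ωB97M-V/def2-TZVP//B3LYP-D3(BJ)/def2-SVP in the gas phase on the chair path, -14.7 kcal/mol, and that on the boat path, -14.7 kcal/mol, are about the same.

Next, what sets the two saddle points apart. For what follows, the bond orders are of Wiberg's kind, in the IAO basis and the charges are IAO charges, at B3LYP-D3(BJ)/def2-SVP. Regarding their place along the path, the transition state is central in both paths. As for the sequence of the bond changes, O1-C8 is further along than C9-C7 at the chair transition state, and at the boat transition state, O1-C8 is further along than C9-C7. For the carbon-oxygen bond of the ether, the share of its change in bond order that O1-C8 has made at the boat transition state, 61%, is larger than that at the chair transition state, 55%. The carbon with the nitro group carries -0.15 e on C9 at the chair transition state and -0.17 e on C9 at the boat transition state. Elsewhere in the ring, the two paths are about the same in the share of its change in bond order that C9-C7 has made, the charge on O1, the charge on C8 and the charge on C7, all at the transition state.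

One more look, this time at the energies from the method that gave the geometries: the barrier in electronic energy above the reactant at its lowest located minimum at B3LYP-D3(BJ)/def2-SVP in the gas phase on the boat path, 31.3 kcal/mol, is higher than that on the chair path, 28.1 kcal/mol.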